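`O=[C:3]1[NH:7][NH:1][CH2:8]1`

At the saddle point of this step the reacting atoms form a ring of four atoms, C3, N7, N1 and C8, and the step as drawn is `O=[C:3]1[NH:7][NH:1][CH2:8]1>>[NH:1]=[CH2:8].O=[C:3]=[NH:7]`.

What is bonded to what in the reactant? C3 carries the carbonyl oxygen and is bonded to N7 and to C8, while N1 links N7 to C8. Which bonds have to change? Two bonds break, C8-C3 and N7-N1, so the ring opens and two separate molecules leave. In the same step C8-N1 rises to a double bond and N7-C3 rises to a double bond. The oxygen stays on C3, which ends up with two double bonds.

How high is the barrier to this change, and how much does the number differ from one level of theory to another? Both questions stay open until the energies come in. The saddle point and the minima on both sides were optimised at B3LYP-D3(BJ)/def2-SVP, and each other level below is a single point on those geometries. The level is B3LYP-D3(BJ)/def2-SVP in the gas phase and the energies are given in electronic energy, unless something else is named; a barrier is counted from the minimum at the reactant end of the path.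

What does the level of the geometry itself give? The calculation finds a 45.6 kcal/mol barrier in electronic energy above the minimum at the reactant end of the path at B3LYP-D3(BJ)/def2-SVP in the gas phase. The step as a whole has a reaction energy in electronic energy between the minima at the two ends of the path at B3LYP-D3(BJ)/def2-SVP in the gas phase that comes to -16.9 kcal/mol.

What does M06-2X/def2-TZVP make of this saddle point? A single point there gives a 53.1 kcal/mol barrier in electronic energy above the minimum at the reactant end of the path at M06-2X/def2-TZVP//B3LYP-D3(BJ)/def2-SVP in the gas phase. For the step as a whole this level has a reaction energy in electronic energy between the minima at the two ends of the path at M06-2X/def2-TZVP//B3LYP-D3(BJ)/def2-SVP in the gas phase that comes to -17.4 kcal/mol. Going from B3LYP-D3(BJ)/def2-SVP to M06-2X/def2-TZVP//B3LYP-D3(BJ)/def2-SVP, in electronic energy in the gas phase, raises the barrier, counted from the minimum at the reactant end of the path, by 7.5 kcal/mol.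

And ωB97M-V/def2-TZVP, the remaining level? Its single point yields a 51.5 kcal/mol barrier in electronic energy above the minimum at the reactant end of the path at ωB97M-V/def2-TZVP//B3LYP-D3(BJ)/def2-SVP in the gas phase. The step as a whole now has a reaction energy in electronic energy between the minima at the two ends of the path at ωB97M-V/def2-TZVP//B3LYP-D3(BJ)/def2-SVP in the gas phase that comes to -16.2 kcal/mol. Going from B3LYP-D3(BJ)/def2-SVP to ωB97M-V/def2-TZVP//B3LYP-D3(BJ)/def2-SVP, in electronic energy in the gas phase, raises the barrier, counted from the minimum at the reactant end of the path, by 5.8 kcal/mol.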